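`CC[c:8]1o[cH:2][cH:7][cH:6]1.CC(=O)OC[CH:9]=[O:4]`

What does swapping the ethyl group on the furan ring for an acetamido group do to this reaction with the aldehyde?

Begin with what stays the same. In both reactions the partner is the same aldehyde, `CC(=O)OC[CH:9]=[O:4]`, and its carbonyl carbon C9 and oxygen O4 are the atoms that react. In both, the furan ring offers C2 and C8, the two ring carbons joined to the ring oxygen, and the same two bonds form: C2-C9 and C8-O4. The ethyl member is drawn as `CC[c:8]1o[cH:2][cH:7][cH:6]1.CC(=O)OC[CH:9]=[O:4]>>CC[C@:8]12O[C@H:2]([CH:7]=[CH:6]1)[C@@H:9](COC(C)=O)[O:4]2`, and the acetamido member as `CC(=O)N[c:8]1o[cH:2][cH:7][cH:6]1.CC(=O)OC[CH:9]=[O:4]>>CC(=O)N[C@@:8]12O[C@@H:2]([CH:7]=[CH:6]1)[C@H:9](COC(C)=O)[O:4]2`. In the same step C7-C6 rises to a double bond, while C2-C7, C6-C8 and C9-O4 each drop to a single bond. The reacting atoms form a ring of six atoms at the transition state, and in both members that transition state is exo.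

The group that changes sits on C8, and C8 is itself an atom that takes a new bond. The acetamido group reaches C8 through its nitrogen, the ethyl group through a carbon.

That leaves several questions open. How high is the barrier in each member? Which of the two new bonds has come further at each transition state? What charge sits on C8 and on O4?

Start with the barrier. For the energies in this answer, energies are given in electronic energy at ωB97M-V/def2-TZVP//B3LYP-D3(BJ)/def2-SVP in the gas phase and a barrier is counted from the separated molecules, unless something else is named. In the calculation, from the ethyl member to the acetamido member the barrier in electronic energy above the separated molecules at ωB97M-V/def2-TZVP//B3LYP-D3(BJ)/def2-SVP in the gas phase goes down by 5.2 kcal/mol, from 19.9 kcal/mol to 14.7 kcal/mol.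

Now look inside each transition state. For the bonds and atoms, bond orders are Wiberg bond orders in the IAO basis and charges are IAO charges, at B3LYP-D3(BJ)/def2-SVP. The bond on the carbon that carries the changed group is C8-O4, and its partner is C2-C9. Of the two, C2-C9 is further along than C8-O4 at the transition state of the ethyl member, and C2-C9 is further along than C8-O4 at the transition state of the acetamido member. How evenly do the two bonds change? The synchronicity at the transition state of the acetamido member, 0.57, is smaller than that at the transition state of the ethyl member, 0.74. As for the place on the path, the transition state is central in both members. Turning to the progress of the bonds and to the other two reacting carbons, the two members are about the same in the mean share of their change in bond order that the two forming bonds have made, the charge on C2 and the charge on C9, all at the transition state.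

Where does the step end? The reaction energy in electronic energy between the separate, relaxed molecules of the two sides at ωB97M-V/def2-TZVP//B3LYP-D3(BJ)/def2-SVP in the gas phase for the acetamido member, -4.3 kcal/mol, is lower than that for the ethyl member, -2.3 kcal/mol.

What remains is the charge on the two atoms of C8-O4. At the carbon, the charge on C8 at the transition state of the acetamido member, 0.41 e, is more positive than that at the transition state of the ethyl member, 0.32 e. At the oxygen, the charge on O4 at the transition state of the ethyl member, -0.51 e, is more positive than that at the transition state of the acetamido member, -0.57 e. Does the barrier go along with the charge on O4 in this pair?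

In this pair the lower barrier in electronic energy above the separated molecules at ωB97M-V/def2-TZVP//B3LYP-D3(BJ)/def2-SVP in the gas phase goes with the more negative charge on O4 at the transition state.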